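The bonds to make and break are read from the labelled reaction `Brc1ccc(/[N:7]=[CH:4]/[CH:9]=[N+:1]=[N-:2])cc1>>Brc1ccc(-[n:7]2[n:2][n:1][cH:9][cH:4]2)cc1`: N7-N2 is the bond to be made. As drawn, from left to right, this step is a ring closure of an alpha-diazoimine to a 1,2,3-triazole.

Each side holds one molecule, and the two are isomers. The reactant is a para-bromophenyl ring carrying an open chain of five atoms, which runs N7, C4, C9, N1, N2. N7 is the imine nitrogen: it bears the aryl ring and is doubly bonded to C4. C4 and C9 each carry one hydrogen, and C9 is the carbon of the diazo group. In that group N1 bears a formal positive charge, while N2, the terminal atom of the chain, bears a formal negative charge. The product is a neutral molecule, drawn with no formal charges, and it holds a five-membered ring of three nitrogens in an unbroken row and two carbons. The new bond N7-N2 joins the two ends of the chain and closes this ring. No bond has to be broken outright. Drawn with localised bonds, the product has N7-C4 and C9-N1 each dropping to a single bond and C4-C9 rising to a double bond. The aryl ring stands on a ring nitrogen in the product, and that nitrogen, N7, has gained N2 as a bonding partner.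

The two reaction energies told here are taken between the reactant and the product, each at its lowest located minimum, as the product side's energy less the reactant side's; the level is B3LYP-D3(BJ)/def2-SVP in the gas phase, for geometries and harmonic frequencies too; throughout this class one molecule becomes another; 298.15 K, every species an ideal gas at 1 atm. This step's reaction energy is -17.5 kcal/mol in electronic energy and -14.2 kcal/mol in free energy: a correction of +3.3 kcal/mol. +2.0 kcal/mol is the entropy term by itself: with the count of molecules unchanged, translation carries over and rotation nearly so; beside the entropy term stands +1.3 kcal/mol of zero-point energy and thermal enthalpy. Across all classes, over 14,077 computed steps in which one molecule becomes another (none larger than 26 non-hydrogen atoms), the corrections centre on a median of 0.0 kcal/mol, with four in five between -1.7 kcal/mol and +2.8 kcal/mol; without a class to go by, the estimate is the electronic reaction energy itself, give or take 2.8 kcal/mol. Set apart as this class, 92 counted steps show a median correction of +3.1 kcal/mol, with +2.3 kcal/mol to +3.7 kcal/mol for four in five; this step's own correction lies inside that range. On a further step of the class the estimate of the reaction energy in free energy is its electronic reaction energy plus 3.1 kcal/mol, give or take 0.8 kcal/mol (how far that range reaches from its median); both margins are on the correction between the two kinds of energy, neither on the level's own error. Here the rule by the count of molecules leaves -17.5 kcal/mol as it stands, and the calculation gives -14.2 kcal/mol: a gap of 3.3 kcal/mol, outside that rule's margin of 2.8 kcal/mol. With the class's median instead, -17.5 kcal/mol plus 3.1 kcal/mol makes -14.4 kcal/mol, 0.2 kcal/mol away from the computed -14.2 kcal/mol, inside the class's margin of 0.8 kcal/mol; the nearer estimate is the class's.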